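`CO/[CH:1]=[CH:8]/[CH2:2][B:7](OC)OC.FC(F)[CH:5]=[O:3]`

Ring to hold in my head: six reacting atoms, C1, C8, C2, B7, O3, C5, in that order and back to C1, in a boat at the saddle point. The reaction as drawn: `CO/[CH:1]=[CH:8]/[CH2:2][B:7](OC)OC.FC(F)[CH:5]=[O:3]>>CO[C@@H:1]([CH:8]=[CH2:2])[C@@H:5](C(F)F)[O:3][B:7](OC)OC`.

Two molecules go in. The first is a dimethyl allylic boronate: B7 carries two methoxy groups and a three-carbon chain through its methylene end C2; C2 is joined to C8, and C8 is double-bonded to C1, which carries a methoxy group and one hydrogen. The second is difluoroacetaldehyde: C5 is the carbonyl carbon, double-bonded to O3, and it carries one hydrogen and the difluoromethyl group.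

Now the changes. C1-C5 forms, linking the methoxy-bearing end of the chain to the carbonyl carbon. B7-O3 forms, putting the carbonyl oxygen on boron. C2-B7 breaks, and the chain comes off boron at its methylene end. Along the chain, C8-C2 rises to a double bond and C1-C8 drops to a single bond; O3-C5 drops to a single bond as well. New in the product: C1 now bears the vinyl group made of C8 and C2, C5 now bears the oxygen linked to boron, both are stereocentres as drawn, and B7 bears three oxygens.

37 reactions that we have computed ourselves make up a card (a summary in numbers, counted over reactions of one class) of this reaction's class: each is, as drawn, an allylboration of an aldehyde; these reactions all pair 2-allyl-1,3,2-dioxaborolane with an aliphatic aldehyde, or a dimethyl allylic boronate with an aliphatic aldehyde or oxazole-2-carbaldehyde; of each the card counts the path that passes through a boat-shaped saddle point. The level is ωB97M-V/def2-TZVP//B3LYP-D3(BJ)/def2-SVP in the gas phase, the energies are electronic, and a barrier counts from the separated molecules. Half of the card's barriers lie under 11.7 kcal/mol, half over it; the middle eight tenths reach from 9.1 kcal/mol to 14.3 kcal/mol. As an estimate for a member left out, the median of the others has a mean absolute error of 1.8 kcal/mol; for 62% of the members it lies within two kcal/mol. Without this reaction in the count the card's median, its estimate, is 11.7 kcal/mol. The barrier that the calculation finds for this reaction is 13.1 kcal/mol. Among the card's barriers this one lies inside the span that holds eight of ten. The estimate came out 1.4 kcal/mol too low, a miss smaller than the card's mean error of 1.8 kcal/mol. At the saddle point, the card has C1-C5 between 2.22 Å and 2.38 Å in eight of ten reactions and estimates 2.27 Å; calculated: 2.30 Å; the card has B7-O3 between 1.52 Å and 1.62 Å in eight of ten reactions and estimates 1.56 Å; calculated: 1.58 Å; the card has C2-B7 between 1.72 Å and 1.81 Å in eight of ten reactions and estimates 1.77 Å; calculated: 1.77 Å.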